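`C[C@H]1CC=C[C@H:9]1[OH:1]`

C9 carries a hydroxyl group and a hydrogen, and its two ring neighbours are a carbon of the ring double bond and the ring carbon bearing the methyl group: `C[C@H]1CC=C[C@H:9]1[OH:1]>>C[C@H]1CC=C[C:9]1=[O:1].[H][H]`. A hydrogen-hydrogen bond forms, a carbon-hydrogen bond breaks, a hydrogen-oxygen bond breaks and a carbon-oxygen single bond becomes a double bond: this pattern the step shares with the other members of its class, steps that start from one molecule, all from two public data sets, all recomputed alike. The class takes in which changing bonds share an atom and leaves out all else in a structure; in size the members go up to 9 non-hydrogen atoms. The reactant `C[C@H]1CC=C[C@H:9]1[OH:1]` is a secondary alcohol on a ring of five carbons, in which a methylene group links the methyl-bearing carbon to the other end of the double bond. C9 is allylic and, as drawn, a stereocentre. H9 is the only hydrogen on C9, and O1 is bonded to C9 and H1 alone. The two hydrogens that leave stand on neighbouring atoms, one on carbon and one on oxygen. In this step C9-H9 breaks and O1-H1 breaks, while H9-H1 forms and leaves as dihydrogen, `[H][H]`. C9-O1 rises to a double bond. At the saddle point H1, O1, C9 and H9 form a ring of four atoms. New in the organic product `C[C@H]1CC=C[C:9]1=[O:1]` is a ketone group: C9 bears no hydrogen, is no longer a stereocentre, and joins its carbonyl group directly to the ring double bond, giving a cyclic enone. Both barriers are electronic energies in the gas phase, counted from the minimum at the reactant end of the path, on geometries from B3LYP-D3(BJ)/def2-SVP. Between B3LYP/def2-SVP and B3LYP-D3(BJ)/def2-SVP this step's barrier moves by -0.7 kcal/mol: from 81.4 kcal/mol to 80.7 kcal/mol. For that change the class's median is -0.5 kcal/mol over 106 steps computed alike; eight of ten lie between -1.0 kcal/mol and -0.3 kcal/mol; this step lies inside that span. In the median the class hardly moves, by -0.5 kcal/mol: what matters is the allowance; for a next step of this class computed alike, add the class's median to its barrier at B3LYP/def2-SVP and allow 0.5 kcal/mol either way for the barrier at B3LYP-D3(BJ)/def2-SVP: in the class itself that held for eight of ten or more of the steps. With nothing added this step's barriers at B3LYP/def2-SVP and at B3LYP-D3(BJ)/def2-SVP lie 0.7 kcal/mol apart; adding the median gives 80.9 kcal/mol and leaves 0.2 kcal/mol: within the allowance. This step belongs to the 106 steps counted.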